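Read from the drawn structures, the two alkenes differ at one atom. `C=Cc1cccc(Cl)c1` carries a 3-chlorophenyl group on its substituted carbon, and `C=CC1CC1` carries a cyclopropyl group at that position, while the other alkene carbon is a bare methylene end in each. The partner `CC(C)/C=[S+]/[O-]` is common to both reactions: an isopropyl group sits on its carbon, and sulfur stands between that carbon and oxygen. For the 3-chlorophenyl member the reaction is drawn as `CC(C)/[CH:7]=[S+:3]/[O-:9].Clc1cccc([CH:1]=[CH2:8])c1>>CC(C)[C@@H:7]1[S:3][O:9][CH2:8][C@H:1]1c1cccc(Cl)c1`, and the cyclopropyl member is drawn the same way with its own group on C1. Two bonds form, C7-C1 and O9-C8, and the ring of `CC(C)[C@@H:7]1[S:3][O:9][CH2:8][C@H:1]1c1cccc(Cl)c1` closes with five atoms: C7, S3, O9, C8 and C1. C7-S3 drops to a single bond, and C1-C8 drops to a single bond. The group that varies sits on C1, an atom that gains a bond, and C8, the atom next to it, gains the other new bond.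

Three questions are open. What does exchanging one group for the other do to the barrier? How far has each of the two new bonds come at the transition state, the one at C1 and the one at C8? Where does each reaction end?

What follows is electronic energy at ωB97M-V/def2-TZVP on geometries from B3LYP-D3(BJ)/def2-SVP in the gas phase wherever nothing else is named, with each barrier counted from the separated molecules. Each member's transition state is the exo one; the endo paths are not compared here. On the barrier, from the cyclopropyl member to the 3-chlorophenyl member the barrier in electronic energy above the separated molecules at ωB97M-V/def2-TZVP//B3LYP-D3(BJ)/def2-SVP in the gas phase goes down by 4.7 kcal/mol, from 23.4 kcal/mol to 18.7 kcal/mol.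

For the transition states, by bond order is meant the Wiberg bond order in the IAO basis, at B3LYP-D3(BJ)/def2-SVP. C1 carries the group that was changed, and C7-C1 is the bond to examine to begin with. The calculation finds that C7-C1 at the transition state of the 3-chlorophenyl member, 2.33 Å, is longer than that bond at the transition state of the cyclopropyl member, 2.26 Å. In bond order, the share of its change in bond order that C7-C1 has made at the transition state of the cyclopropyl member, 37%, and that at the transition state of the 3-chlorophenyl member, 33%, are about the same. The neighbouring atom C8 is the end of O9-C8, the next bond to ask about. Here O9-C8 at the transition state of the 3-chlorophenyl member, 2.01 Å, is shorter than that bond at the transition state of the cyclopropyl member, 2.11 Å. For that bond, O9-C8 stands at 36% of its change in bond order at the transition state of the cyclopropyl member, and O9-C8 stands at 41% of its change in bond order at the transition state of the 3-chlorophenyl member. How do the two new bonds stand against each other within the cyclopropyl member? C7-C1 and O9-C8 are about equally far along at the transition state of the cyclopropyl member. For the pair as a whole, the transition state is early in both members.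

In the products, the reaction energy in electronic energy between the separate, relaxed molecules of the two sides at ωB97M-V/def2-TZVP//B3LYP-D3(BJ)/def2-SVP in the gas phase for the cyclopropyl member, -35.2 kcal/mol, and that for the 3-chlorophenyl member, -34.4 kcal/mol, are about the same. The same two structures carry a second pair of barriers, and the barrier in electronic energy above the separated molecules at B3LYP-D3(BJ)/def2-SVP in the gas phase for the cyclopropyl member, 12.2 kcal/mol, is higher than that for the 3-chlorophenyl member, 7.3 kcal/mol.

Does the O9-C8 distance at the transition state go along with the barrier here?

In this pair the lower barrier in electronic energy above the separated molecules at ωB97M-V/def2-TZVP//B3LYP-D3(BJ)/def2-SVP in the gas phase goes with the shorter O9-C8 distance at the transition state.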